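In `N#Cc1cccc([C:1]#[N+:4][N-:7][C:5](c2ccccc2)=[O:8])c1>>N#Cc1cccc(-[c:1]2[n:4][n:7][c:5](-c3ccccc3)[o:8]2)c1`, the carbon C1 carries a phenyl ring with a cyano group meta to the point of attachment, and the carbon C5 carries an unsubstituted phenyl ring. C5 is the carbonyl carbon of a benzoyl group, with O8 as its oxygen, and that group sits on the end nitrogen N7. Between C1 and C5 lie the two nitrogens N4 and N7, bonded to each other. N4 is drawn with a triple bond to C1 and bears a formal positive charge, while N7 bears a formal negative charge. The reactant is a nitrile imine, an open chain in which C1 and O8 are unconnected. The one bond that forms joins these two atoms: C1-O8 closes the ring, and no bond breaks as drawn. In the same step, C1-N4 goes from the triple bond of the drawing to a double bond, N7-C5 rises to a double bond, and C5-O8 drops to a single bond. The product is a neutral oxadiazole with a new ring of five atoms: two carbons, two nitrogens and one oxygen. C1 and C5 each now bear the ring oxygen O8 and one ring nitrogen.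

36 reactions that we have computed ourselves make up a card (a summary in numbers, counted over reactions of one class) of this reaction's class: each is, as drawn, a ring closure of an N-acyl nitrile imine to a 1,3,4-oxadiazole; these reactions all start from a nitrile imine with a carbon-bound group on the nitrile carbon and an acyl, methoxycarbonyl, dimethylcarbamoyl or (methylthio)carbonyl group on the end nitrogen. Energies are electronic energies at ωB97M-V/def2-TZVP//B3LYP-D3(BJ)/def2-SVP in the gas phase; a barrier counts from the minimum at the reactant end of the path. Eight of ten barriers of the card lie between 4.8 kcal/mol and 5.7 kcal/mol; the median is 5.1 kcal/mol. How far the median of the others carries as an estimate, the members show: left out in turn and given it, they are missed by 0.4 kcal/mol on the mean; for 100% of them it lies within two kcal/mol. The estimate for this reaction is 5.1 kcal/mol: the median of the members beside it. For this reaction the calculation gives a barrier of 4.7 kcal/mol. The range of eight in ten of the card's barriers has this one at its lower edge, within 0.1 kcal/mol of that end. The estimate stands 0.4 kcal/mol too high, which is about as large as the 0.4 kcal/mol that the card errs by on the mean. At the saddle point, the card has C1-O8 between 2.28 Å and 2.31 Å in eight of ten reactions and estimates 2.30 Å; calculated: 2.31 Å.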